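Both paths start from one four-membered ring and end in an open chain, and the careful question is what actually differs between them. The ring is drawn as `O=[C:5]1[CH:2]=[C:6](Cl)[C@H:9]1c1cccnc1` on the Z-alkene path and as `O=[C:5]1[CH:2]=[C:6](Cl)[C@@H:9]1c1cccnc1` on the E-alkene path. The two drawings hold the same atoms and the same connections, and they part only in the configuration marked at C9. They are mirror images, and either enantiomer can take either path.

What has to be known before any energy is asked for? The bonds, to begin with. The ring atoms are C5, C2, C6 and C9. C5 carries the carbonyl oxygen. C2 carries a hydrogen and is double-bonded to C6, which carries the chlorine. C9 carries a hydrogen and the pyridine ring, and it is bonded to both C5 and C6.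

On either path, one bond breaks, C5-C9, and none forms. C5-C2 rises to a double bond. C6-C9 rises to a double bond. C2-C6 drops to a single bond. The list of changes is the same on both paths, so the bonds cannot serve to name the fork. The name comes from the new double bond between C6 and C9, which has a Z arrangement in `O=C=C/C(Cl)=C/c1cccnc1` and an E arrangement in `O=C=C/C(Cl)=C\c1cccnc1`.

That leaves several questions open. How high does each transition state stand? Is there a gap between the two, and how wide is it? Do the two open chains differ in energy from their rings? Where along its path does each transition state stand? None of these can be read off the drawings, and each needs a number or a finding from the calculation.

Heights mean nothing until their convention is fixed: the level is ωB97M-V/def2-TZVP//B3LYP-D3(BJ)/def2-SVP in the gas phase and the energies are given in electronic energy, unless something else is named; a barrier is counted from the reactant at its lowest located minimum. For the two transition states themselves, going from the Z-alkene path to the E-alkene path raises the barrier in electronic energy above the reactant at its lowest located minimum at ωB97M-V/def2-TZVP//B3LYP-D3(BJ)/def2-SVP in the gas phase by 4.0 kcal/mol, from 23.2 kcal/mol to 27.2 kcal/mol. Between these two computed routes, the Z-alkene path is favoured over the E-alkene path, of the paths computed.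

A sceptic does not stop at a gap, and asks what sets the two transition states apart. The two ends of the reaction are the place to begin. As for the two sides of the reaction, the reaction energy in electronic energy between the separate, relaxed molecules of the two sides at ωB97M-V/def2-TZVP//B3LYP-D3(BJ)/def2-SVP in the gas phase on the Z-alkene path, -1.9 kcal/mol, and that on the E-alkene path, -2.4 kcal/mol, are about the same.

Next comes the distribution of charge around the bond that breaks, and that needs a convention of its own: the charges are IAO charges and the bond orders are of Wiberg's kind, in the IAO basis, at B3LYP-D3(BJ)/def2-SVP. At C5 and C9, the two atoms of that bond, the two paths are about the same in the charge on C5 and the charge on C9, all at the transition state.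

What remains is the position of each saddle point along its own path. For the first of the two, the Z-alkene transition state is central. For the second, the E-alkene transition state is late.

One check is left: how far does the gap hang on the method behind the energies? The level used for the geometries supplies a second pair of barriers for the reader to set beside the first. The barrier in electronic energy above the reactant at its lowest located minimum at B3LYP-D3(BJ)/def2-SVP in the gas phase on the Z-alkene path, 18.0 kcal/mol, is lower than that on the E-alkene path, 22.8 kcal/mol.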